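`COC(=O)C[N:5]=[N+:3]=[N-:7].CNC(=O)[CH:1]=[CH2:6]`

The ring in which the bonds change has five atoms at the saddle point, N5, N3, N7, C1 and C6, and the reaction as drawn carries their labels: `COC(=O)C[N:5]=[N+:3]=[N-:7].CNC(=O)[CH:1]=[CH2:6]>>CNC(=O)[C@@H:1]1[N:7]=[N:3][N:5](CC(=O)OC)[CH2:6]1`. As drawn, from left to right, this step is a 1,3-dipolar cycloaddition of an azide to an alkene.

Which bonds are at stake? On the left, N5 carries the methylene carbon of the ester side chain, N3 stands in the middle of the three nitrogens, and N7 is the terminal nitrogen. In the other molecule, C1 bears the amide carbonyl group and C6 is the methylene end of the double bond. Reading across to the product, N5 is joined to C6 and N7 to C1, so two bonds form: N5-C6 and N7-C1. The C6-C1 bond drops to a single bond, and so does N5-N3.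

What shape does the saddle point take? It is s-cis: the non-reacting carbonyl group on C1 has its oxygen on the same side of its bond to C1 as the double bond C6-C1. The saddle point and the minima on both sides were optimised at B3LYP-D3(BJ)/def2-SVP, and every other level named below is a single point on those geometries.

How high is the barrier, and what energy separates the two sides? Here, energies are given in electronic energy at B3LYP-D3(BJ)/def2-SVP in the gas phase and a barrier is counted from the separated molecules, unless something else is named. The calculation gives a 5.9 kcal/mol barrier above the separated molecules, in electronic energy at B3LYP-D3(BJ)/def2-SVP in the gas phase. For the two ends of the step, it has a reaction energy of -33.9 kcal/mol between the separate, relaxed molecules of the two sides, in electronic energy at B3LYP-D3(BJ)/def2-SVP in the gas phase.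

What does B3LYP-D3(BJ)/6-31G(d) make of the same structures? On the same geometries the computation yields a 5.4 kcal/mol barrier above the separated molecules, in electronic energy at B3LYP-D3(BJ)/6-31G(d)//B3LYP-D3(BJ)/def2-SVP in the gas phase. Between the two sides stands a reaction energy of -35.0 kcal/mol between the separate, relaxed molecules of the two sides, in electronic energy at B3LYP-D3(BJ)/6-31G(d)//B3LYP-D3(BJ)/def2-SVP in the gas phase. With B3LYP-D3(BJ)/def2-SVP as the reference, B3LYP-D3(BJ)/6-31G(d)//B3LYP-D3(BJ)/def2-SVP moves the barrier, counted from the separated molecules, by no more than 0.5 kcal/mol, in electronic energy in the gas phase: the two values count as about the same.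

And M06-2X/6-31G(d)? On those geometries the computation returns a 10.2 kcal/mol barrier above the separated molecules, in electronic energy at M06-2X/6-31G(d)//B3LYP-D3(BJ)/def2-SVP in the gas phase. The two sides are separated by a reaction energy of -39.8 kcal/mol between the separate, relaxed molecules of the two sides, in electronic energy at M06-2X/6-31G(d)//B3LYP-D3(BJ)/def2-SVP in the gas phase. With B3LYP-D3(BJ)/def2-SVP as the reference, M06-2X/6-31G(d)//B3LYP-D3(BJ)/def2-SVP gives a barrier, counted from the separated molecules, that is 4.3 kcal/mol higher, in electronic energy in the gas phase.

What comes out at PBE0-D3(BJ)/def2-TZVP? The saddle point now carries a 10.8 kcal/mol barrier above the separated molecules, in electronic energy at PBE0-D3(BJ)/def2-TZVP//B3LYP-D3(BJ)/def2-SVP in the gas phase. The step as a whole comes with a reaction energy of -34.7 kcal/mol between the separate, relaxed molecules of the two sides, in electronic energy at PBE0-D3(BJ)/def2-TZVP//B3LYP-D3(BJ)/def2-SVP in the gas phase. With B3LYP-D3(BJ)/def2-SVP as the reference, PBE0-D3(BJ)/def2-TZVP//B3LYP-D3(BJ)/def2-SVP gives a barrier, counted from the separated molecules, that is 4.9 kcal/mol higher, in electronic energy in the gas phase.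

Which numbers belong to ωB97M-V/def2-TZVP? For the saddle point, the computed value is a 13.2 kcal/mol barrier above the separated molecules, in electronic energy at ωB97M-V/def2-TZVP//B3LYP-D3(BJ)/def2-SVP in the gas phase. The two ends of the step show a reaction energy of -34.6 kcal/mol between the separate, relaxed molecules of the two sides, in electronic energy at ωB97M-V/def2-TZVP//B3LYP-D3(BJ)/def2-SVP in the gas phase. With B3LYP-D3(BJ)/def2-SVP as the reference, ωB97M-V/def2-TZVP//B3LYP-D3(BJ)/def2-SVP gives a barrier, counted from the separated molecules, that is 7.3 kcal/mol higher, in electronic energy in the gas phase.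

That leaves ωB97X-D/def2-TZVP: what does it give? On the saddle point there stands a 15.8 kcal/mol barrier above the separated molecules, in electronic energy at ωB97X-D/def2-TZVP//B3LYP-D3(BJ)/def2-SVP in the gas phase. Across the step comes a reaction energy of -31.9 kcal/mol between the separate, relaxed molecules of the two sides, in electronic energy at ωB97X-D/def2-TZVP//B3LYP-D3(BJ)/def2-SVP in the gas phase. With B3LYP-D3(BJ)/def2-SVP as the reference, ωB97X-D/def2-TZVP//B3LYP-D3(BJ)/def2-SVP gives a barrier, counted from the separated molecules, that is 9.9 kcal/mol higher, in electronic energy in the gas phase.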